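What barrier does the calculation give for `O=[C:8](CO)[CH:4]=[O:9]>>O=[C:8](CO)[O+:9]=[CH-:4]`, and how much do I allow for on a next step of its kind?

Start with the bonds that have to be made and broken: C8-O9 has to form and C8-C4 has to break. In this step, as in every member of its class, a carbon-oxygen bond forms and a carbon-carbon bond breaks; the members are steps that start from one molecule, all from two public data sets and recomputed here. The sorting looks at the changing bonds and at which of them share an atom, at nothing beyond in the molecule; the members hold up to 9 non-hydrogen atoms.

Now look at the reactant. It is a chain of three carbons with no formal charge on any atom. At one end stands C4, an aldehyde carbon, which bears one hydrogen and a double bond to O9. Its remaining bond runs to C8, the ketone carbon in the middle of the chain. C8 also carries a doubly bound oxygen with no label and a hydroxymethyl group. O9 and C8 are both bonded to C4, so the new bond joins two neighbours of one atom. At the saddle point, the reacting atoms C8, C4 and O9 form a ring of three atoms. In the product, O9 is the link between C8 and C4 and bears a formal positive charge. C4 is now a chain end with one hydrogen and a formal negative charge, and C8 bears two oxygens.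

On geometries from B3LYP-D3(BJ)/def2-SVP throughout: electronic energies in the gas phase, with barriers from the minimum at the reactant end of the path. From B3LYP-D3(BJ)/def2-SVP to ωB97M-V/def2-TZVP this step's barrier goes from 69.0 kcal/mol to 66.7 kcal/mol: by -2.3 kcal/mol. The 46 steps of its class computed alike show -2.4 kcal/mol in the median for that change, eight of ten between -3.9 kcal/mol and -0.3 kcal/mol: this step lies inside that span. In eight of ten or more of these steps the class's median, added to the barrier at B3LYP-D3(BJ)/def2-SVP, gave the barrier at ωB97M-V/def2-TZVP to within 2.1 kcal/mol: on a next step of the class computed alike allow for that much. Two distances for this step: 2.3 kcal/mol between its barriers at B3LYP-D3(BJ)/def2-SVP and at ωB97M-V/def2-TZVP as they stand, 0.1 kcal/mol once the median is added (66.6 kcal/mol): the latter is within the allowance. This step is itself among the 46 steps counted.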